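Question: how high is the barrier for turning the nitrile `N#C[C@H]1C[C@H]2CN21` into the isonitrile `[C-]#[N+][C@H]1C[C@H]2CN21`, and what does the transition state look like?

The forecaster could see the two structures, the list of bonds that change, and the method and medium of the calculation. It could see no number from the calculation itself. The labelled reaction is `C1[C@@H]2C[C@H:7]([C:6]#[N:9])N12>>C1[C@@H]2C[C@H:7]([N+:9]#[C-:6])N12`. The structures show a cyano group on C7, a ring carbon that also bears a hydrogen, a ring methylene group and the nitrogen shared by the two small rings. C6-C7 breaks. N9-C7 forms. The three reacting atoms C6, C7 and N9 make up a ring of three atoms at the transition state, and every ring bond of the bicycle is drawn the same on both sides.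

The forecaster pictured C7 lying side-on to the pair C6 and N9, shared between its old and its new partner. It reasoned that the cyanide fragment would take on partial negative charge and that C7 would take on partial positive charge. The forecaster argued that the lone pair of the neighbouring ring nitrogen could give into that developing positive centre, so the barrier should come out below that of a plain alkyl nitrile. It thought that this help would be limited, since a pyramidal nitrogen held in two small rings should flatten only with difficulty. The forecaster expected the step to cost energy overall. It inferred that the saddle point should therefore lie on the product side. Both partial bonds were expected to be long, and the new bond was expected to be the shorter of the two.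

Now the geometry. The calculation gives C6-C7 at 1.46 Å at the reactant end of the path and N9-C7 at 1.41 Å at the product end of the path, which are the two ordinary bonds that frame the change. At the saddle point the calculation gives lengths of 1.92 Å for N9-C7 and 1.84 Å for C6-C7 at the transition state. The forecast that the new bond would be the shorter of the two does not hold. For what follows, by bond order is meant the Wiberg bond order in the IAO basis, by charge the IAO charge, at B3LYP-D3(BJ)/def2-SVP. The calculation gives N9-C7 with a bond order of 0.39 at the transition state and C6-C7 with a bond order of 0.50. In terms of progress, on average the two forming and breaking bonds stand at 46% of their change in bond order. On the shape of the path, the path has a single stage.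

The charges speak to the polarity that the forecaster had in mind. On the migrating carbon the calculation gives a charge of -0.04 e on C7 at the reactant end of the path and then a charge of 0.10 e on C7 at the transition state. On the cyano carbon it gives a charge of 0.12 e on C6 at the reactant end of the path and a charge of -0.08 e on C6 at the transition state.

The energies come next, and energies are given in electronic energy at ωB97M-V/def2-TZVP//B3LYP-D3(BJ)/def2-SVP in the gas phase, unless something else is named, and a barrier is counted from the minimum at the reactant end of the path. The calculation gives a barrier of 56.2 kcal/mol in electronic energy above the minimum at the reactant end of the path at ωB97M-V/def2-TZVP//B3LYP-D3(BJ)/def2-SVP in the gas phase. For the step as a whole it gives a reaction energy of 17.4 kcal/mol in electronic energy between the minima at the two ends of the path at ωB97M-V/def2-TZVP//B3LYP-D3(BJ)/def2-SVP in the gas phase.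

The verdicts follow item by item. On the height of the climb, the blind forecast of 57.0 kcal/mol for the barrier in electronic energy above the minimum at the reactant end of the path at ωB97M-V/def2-TZVP//B3LYP-D3(BJ)/def2-SVP in the gas phase came out 0.8 kcal/mol too high, which counts as a hit. On the forming bond, the blind forecast of 1.82 Å for N9-C7 at the transition state came out 0.10 Å too short, which counts as a hit. On the breaking bond, the forecast of 1.90 Å for C6-C7 came out 0.06 Å too long, which counts as a hit. On the place of the saddle point along the path, the blind forecast that the transition state would be late does not hold: this is a central transition state.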